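What does it cost for the ring nitrogen of the substrate to pull the methyl group off chloromethane?

The reaction as drawn is `O=C(c1c(sc2c1CC[N:5](C2)Cc1ccc(Cl)cc1Cl)NC(c1c(Cl)cccc1)=O)N.[CH3:1][Cl:3]>>NC(=O)c1c(NC(=O)c2ccccc2Cl)sc2c1CC[N@+:5](Cc1ccc(Cl)cc1Cl)([CH3:1])C2.[Cl-:3]`. The step is an SN2 attack on an alkyl halide by a tertiary amine.

The substrate has a six-membered ring fused to a five-membered ring that holds sulfur, and both amide groups stand on the five-membered ring. N5 sits in the other ring, bonded to two ring methylene groups, and its third substituent is a methylene group carrying a dichlorophenyl ring. C1 bears three hydrogens and Cl3. In the product, N5 bears C1 as a fourth carbon and a formal positive charge, and Cl3 is chloride. N5-C1 forms and C1-Cl3 breaks, and the rest of the drawing stays as it is. Neutral reactants thus give a cation and an anion.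

Two outer pictures frame the question: the calculation yields C1-Cl3 measuring 1.79 Å at the reactant end, and an N5-C1 distance of 1.50 Å at the product end. How long are these two bonds at the transition state, and how straight is the line through the three atoms? The optimised structure shows an N5-C1 distance of 1.93 Å and C1-Cl3 at 2.32 Å at the transition state, with an angle N5-C1-Cl3 of 177° at the saddle.

In what follows, the charges and the Wiberg bond orders are from GFN2-xTB. How far has each bond changed in this one picture? The saddle point carries an N5-C1 bond order of 0.41 at the saddle point and a C1-Cl3 bond order of 0.51. Which of the two molecules supplies the electrons? The substrate has given up charge at the transition state, and the chloromethane has taken up charge at the transition state.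

That leaves the cost posed at the head.

The origin of energies and structures is OrbMol v2 (a neural network potential).

For that cost, counting starts at the isolated molecules, with gas-phase electronic energy, unless said otherwise. For the step as drawn, the calculation shows a barrier of 29.5 kcal/mol. The path started from a single initial conformer. The potential approximates ωB97M-V with def2-TZVPD.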